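`CO[C:1]#[CH:2].CCO[BH:8]OCC`

Read the way a synthetic chemist reads a scheme, the left side holds two small molecules. One is an alkyne with a methoxy group on C1, joined through its oxygen, while the other alkyne carbon, C2, carries only a hydrogen. The other is a borane: B8 holds two ethoxy groups and the hydrogen H8, which gives boron three neighbours and nothing more. The whole change as drawn is `CO[C:1]#[CH:2].CCO[BH:8]OCC>>CCO[B:8](OCC)/[CH:2]=[CH:1]/OC`. As drawn, from left to right, this step is a hydroboration of an alkyne by a free monomeric borane, boron and hydrogen adding to one side over four centres.

Now compare the two sides atom by atom. B8 has moved onto C2, the carbon with a hydrogen of its own, and it keeps both ethoxy groups. H8 has moved onto C1, the carbon with the methoxy group, and the methoxy group stays where it was. Two bonds form, C2-B8 and C1-H8, and one breaks, B8-H8. Between C1 and C2 the drawing goes from a triple to a double bond. So all these changes sit on four atoms: B8, H8, C1 and C2.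

For the numbers to come, the level is B3LYP-D3(BJ)/def2-SVP in the gas phase and the energies are given in electronic energy, unless something else is named; a barrier is counted from the complex of the two partners. Here by bond order is meant the Wiberg bond order in the IAO basis. With these four atoms in mind, where does the transition state lie? The transition state lies at 40% of the stretch of the path in which the bonds change. In the calculation, the climb to that point comes out as a barrier of 30.4 kcal/mol in electronic energy above the complex of the two partners at B3LYP-D3(BJ)/def2-SVP in the gas phase. Beside it stands a barrier of 31.0 kcal/mol in electronic energy above the complex of the two partners at ωB97M-V/def2-TZVP//B3LYP-D3(BJ)/def2-SVP in the gas phase.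

Which of the two new bonds has come further at that point? C2-B8 is further along than C1-H8 at the transition state. And how does B8-H8, the bond that breaks, stand against C2-B8? At the transition state, C2-B8 is further along than B8-H8. How far have the bond changes come at the transition state? Judged by how far the bond changes have come at the transition state, 33% on average (under 40% early, over 60% late), the transition state is early; the per cent of the stretch says where it lies on the way, which is another measure.

Do the bonds change together or one after the other? Along the path C1-H8 lags behind C2-B8. Along the path the bonds change in one stage. Of the two new bonds, C2-B8 is half changed at 33% of the stretch of the path in which the bonds change, and C1-H8 is half changed at 50% of that stretch. For the bond that breaks, B8-H8 is half changed at 48% of that stretch.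

With H8 as the atom to watch, at 50% of the stretch of the path in which the bonds change the electronic energy at B3LYP-D3(BJ)/def2-SVP in the gas phase is 23.4 kcal/mol above the complex of the two partners, with C2-B8 at 1.65 Å (bond order 0.76), C1-H8 at 1.42 Å (0.44), B8-H8 at 1.39 Å (0.43). Staying with H8 and B8, at 98% of that stretch the energy is -19.6 kcal/mol, with C2-B8 at 1.57 Å (bond order 0.93), C1-H8 at 1.11 Å (0.90), B8-H8 at 2.13 Å (0.02). At 98% of that stretch the path is not yet at its end: the energy there lies 37.3 kcal/mol above the minimum at the product end of the path. The calculation gives a -56.9 kcal/mol reaction energy in electronic energy between the minima at the two ends of the path at B3LYP-D3(BJ)/def2-SVP in the gas phase.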